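We begin at the reactant end of the path, where every bond stands as drawn on the left of the board: `O=[N+]([O-])c1ccc([C:1]#[N+:9][N-:4][C:3](c2ccccc2)=[O:7])cc1>>O=[N+]([O-])c1ccc(-[c:1]2[o:7][c:3](-c3ccccc3)[n:4][n:9]2)cc1`. As drawn, from left to right, this step is a ring closure of an N-acyl nitrile imine to a 1,3,4-oxadiazole. Let us walk along the chain on the left. C1 carries the benzene ring with the nitro group, and a triple bond joins it to N9, which holds a formal plus charge. N9 is bonded to N4, which holds a formal minus charge. N4 is bonded to C3, and C3 carries the plain phenyl ring and a double bond to O7. So the chain runs C1, N9, N4, C3, O7, with C1 and O7 at its two ends.

The molecule on the right holds a five-membered ring with one oxygen, two nitrogens and two carbons. The new bond is C1-O7, and it closes that ring. Both benzene rings and the nitro group are drawn alike on the two sides. One convention for the whole discussion: the bond orders are of Wiberg's kind, in the IAO basis. In a Kekulé drawing of the new ring, N4-C3 gains double-bond character and C3-O7 drops to a single bond. C1-N9 is a triple bond on the left and a double bond in that drawing.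

We also fix how we count energy: what follows is electronic energy at B3LYP-D3(BJ)/def2-SVP in the gas phase wherever nothing else is named, with each barrier counted from the minimum at the reactant end of the path. Our eyes stay on C1 and O7, the two ends of the chain: 2% into the stretch of the path in which the bonds change, the electronic energy at B3LYP-D3(BJ)/def2-SVP in the gas phase stands at 5.0 kcal/mol above the minimum at the reactant end of the path; C1-O7 is 2.56 Å long (bond order 0.10).

Where does the transition state lie? The transition state lies at 30% of the stretch of the path in which the bonds change. Judged by how far the bond changes have come, the transition state is early. How long is C1-O7 at that place on the path, and what order does it carry? 30% into the stretch of the path in which the bonds change, the electronic energy at B3LYP-D3(BJ)/def2-SVP in the gas phase stands at 6.1 kcal/mol above the minimum at the reactant end of the path; C1-O7 is 2.31 Å long (bond order 0.21).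

How high is the barrier for the closure? The calculation gives a barrier in electronic energy above the minimum at the reactant end of the path at B3LYP-D3(BJ)/def2-SVP in the gas phase that comes to 6.1 kcal/mol. Beside it stands a barrier in electronic energy above the minimum at the reactant end of the path at ωB97M-V/def2-TZVP//B3LYP-D3(BJ)/def2-SVP in the gas phase that comes to 4.8 kcal/mol.

Along the path the bonds change in one stage. At what place on the stretch is C1-O7 half changed? C1-O7 is half changed at 64% of the stretch of the path in which the bonds change. We return to C1-O7: 77% into the stretch of the path in which the bonds change, the electronic energy at B3LYP-D3(BJ)/def2-SVP in the gas phase stands at 6.2 kcal/mol below the minimum at the reactant end of the path; C1-O7 is 1.73 Å long (bond order 0.75). The point at 77% of that stretch is not the path's end: its energy stands 26.9 kcal/mol above the minimum at the product end of the path. For the step as drawn, the calculation finds a reaction energy in electronic energy between the minima at the two ends of the path at B3LYP-D3(BJ)/def2-SVP in the gas phase that comes to -33.1 kcal/mol. B3LYP-D3(BJ)/def2-SVP puts this step's reaction energy too high: on the same geometries ωB97M-V/def2-TZVP gives -42.4 kcal/mol.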